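`CC(=O)[CH:1]=[N+:8]=[N-:5].C[CH:7]=[S:6]`

An acetyl group and a hydrogen sit on C1 of the diazo compound, and a methyl group and a hydrogen sit on C7 of the thiocarbonyl partner: `CC(=O)[CH:1]=[N+:8]=[N-:5].C[CH:7]=[S:6]>>CC(=O)[C@H:1]1[N:8]=[N:5][C@@H:7](C)[S:6]1`. The step drawn here, read from left to right, is a 1,3-dipolar cycloaddition of a diazo compound to a thiocarbonyl group. On the left stands `CC(=O)[CH:1]=[N+:8]=[N-:5]`, in which C1 is doubly bonded to N8, which carries a formal positive charge, and N8 is doubly bonded to the terminal N5, which carries a formal negative charge. Beside it stands `C[CH:7]=[S:6]`, with a double bond between C7 and S6. The right side holds one molecule, `CC(=O)[C@H:1]1[N:8]=[N:5][C@@H:7](C)[S:6]1`, a neutral five-membered ring of C1, N8, N5, C7 and S6. C1-S6 and N5-C7 are the new bonds. No bond is drawn as lost outright: C1-N8 drops to a single bond, and S6-C7 drops to a single bond. The formal charges on N8 and N5 are gone. C1 and C7 are each drawn as a stereocentre in the ring. The comparison is of electronic energies in the gas phase; the geometries come from B3LYP-D3(BJ)/def2-SVP and stay the same at both levels; by reaction energy is meant the difference between the separate, relaxed molecules of the two sides. This step's reaction energy is -23.7 kcal/mol at B3LYP-D3(BJ)/def2-SVP and -20.4 kcal/mol at B3LYP-D3(BJ)/def2-TZVP; the shift is +3.3 kcal/mol. Within the class, over 71 counted steps, the same change of level shifts the reaction energy by +3.5 kcal/mol in the median, by +2.7 kcal/mol to +4.6 kcal/mol in eight of ten; this step, one of those counted, lies inside that span. With a further step of this class in hand, its reaction energy at B3LYP-D3(BJ)/def2-SVP plus 3.5 kcal/mol stands for the one at B3LYP-D3(BJ)/def2-TZVP, with a margin of 1.1 kcal/mol, that span's farthest reach from its median; what the margin covers is the shift's spread among the counted steps, not the error of either level. Worked on this step, -23.7 kcal/mol plus 3.5 kcal/mol makes -20.2 kcal/mol; the calculation at B3LYP-D3(BJ)/def2-TZVP has -20.4 kcal/mol, 0.2 kcal/mol away, inside the margin. With the geometries unchanged, a better level, ωB97M-V/def2-TZVP, gives this step a reaction energy of -28.5 kcal/mol.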